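In `C[CH2:6][CH2:4][CH2:9][CH3:8]>>[CH2:8]=[CH2:9].C[CH:6]=[CH2:4].[H][H]`, the bonds to be made and broken are these: H8-H6 forms, and C8-H8, C9-C4 and C6-H6 break. In this step, as in every member of its class, a hydrogen-hydrogen bond forms, a carbon-carbon bond breaks, two carbon-hydrogen bonds break and two carbon-carbon single bonds become double bonds; the members are steps that start from one molecule, all from two public data sets and recomputed here. The sorting looks at the changing bonds and at which of them share an atom, at nothing beyond in the molecule; the members hold up to 8 non-hydrogen atoms.

The starting molecule is pentane, `C[CH2:6][CH2:4][CH2:9][CH3:8]`, an unbranched chain of five carbons with only carbon and hydrogen in it and no formal charge. Read along the chain, it runs from a methyl group to C6, then C4, C9 and C8. C8 is the other end of the chain, a methyl carbon, and H8 is one of its three hydrogens. C6 is a methylene carbon that bears H6, a second hydrogen and the methyl group. C4 and C9 are the two methylene carbons in the middle, joined by C9-C4. H6 and H8 stand on C6 and C8, three bonds apart along the chain. At the saddle point the reacting atoms H8, C8, C9, C4, C6 and H6 form a ring of six atoms. The products are three molecules: dihydrogen from H8-H6; ethene, in which C8-C9 rises to a double bond and C8 and C9 each bear two hydrogens; and propene, in which C4-C6 rises to a double bond, C4 bears two hydrogens and C6 bears one hydrogen and the methyl group.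

The two barriers are taken from the minimum at the reactant end of the path; one level serves throughout, B3LYP-D3(BJ)/def2-SVP, for geometries and harmonic frequencies too; free energies are for an ideal gas at 1 atm, 298.15 K; in this class one molecule passes through the saddle point. The Gibbs free energy of activation is the electronic barrier plus the changes in zero-point energy and thermal enthalpy, plus the entropy term, which is minus the temperature times the change in entropy. This step has an electronic barrier of 93.5 kcal/mol; in free energy it stands at 85.0 kcal/mol: a correction of -8.5 kcal/mol. One molecule keeps its translation and nearly all its rotation: the entropy term alone comes to -0.9 kcal/mol. The class is counted over 32 steps: their median correction is -7.0 kcal/mol, and four in five of them fall between -8.3 kcal/mol and -5.2 kcal/mol; the step told here lies under that range. An estimate for a further step of the class: its electronic barrier with 7.0 kcal/mol taken off, give or take 1.8 kcal/mol; at least four counted steps in five bear that out. Tried on this step: 93.5 kcal/mol with 7.0 kcal/mol taken off comes to 86.5 kcal/mol; the calculation gives 85.0 kcal/mol: 1.5 kcal/mol off, inside the margin; the margin is the greater distance from the median to an end of the range, so a step past the end nearer the median may still fall inside it.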